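`C/[CH:7]=[CH:2]/[CH-:1][N+:5](C1CCC1)=[CH2:8]`

Note to self: read the drawing slowly before touching any energy. N5 carries the cyclobutyl ring and the formal positive charge. It is double-bonded to C8, a methylene end, and single-bonded to C1, which carries the formal negative charge. C1 connects to C2, C2 is double-bonded to C7, and C7 bears the methyl group.

The reaction as drawn: `C/[CH:7]=[CH:2]/[CH-:1][N+:5](C1CCC1)=[CH2:8]>>C[C@H:7]1[CH2:8][N:5](C2CCC2)[CH:1]=[CH:2]1`.

As drawn, from left to right, this step is a 1,5-electrocyclisation of a C-vinyl azomethine ylide.

Now compare the two sides. The chain runs C8, N5, C1, C2, C7, so its two ends are C8 and C7, and those are the atoms that meet. C8-C7 is the new bond. N5-C8 drops to a single bond, C1-C2 rises to a double bond, and C2-C7 drops to a single bond. The drawn product is a ring of five atoms and has no formal charges. The cyclobutyl ring stays on N5 and the methyl group stays on C7, and no atom leaves.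

Conventions for these notes: unless something else is named, an energy here is an electronic energy at B3LYP-D3(BJ)/def2-SVP in the gas phase and a barrier is counted from the minimum at the reactant end of the path. Also, by bond order is meant the Wiberg bond order in the IAO basis.

The path has a single stage.

The pair to watch along the path is C8 and C7: at 2% of the stretch of the path in which the bonds change, the electronic energy at B3LYP-D3(BJ)/def2-SVP in the gas phase is 6.0 kcal/mol above the minimum at the reactant end of the path, with C8-C7 at 2.87 Å (bond order 0.22).

Where does the transition state lie? The transition state is reached at 41% of the stretch of the path in which the bonds change.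

How high is that saddle point? The calculation gives a barrier of 10.4 kcal/mol at B3LYP-D3(BJ)/def2-SVP in the gas phase, in electronic energy, above the minimum at the reactant end of the path, with a barrier of 9.2 kcal/mol at ωB97M-V/def2-TZVP//B3LYP-D3(BJ)/def2-SVP in the gas phase, in electronic energy, above the minimum at the reactant end of the path beside it.

How far has the bond change come at that saddle point? Judged by how far the bond change has come at the transition state, 32% (under 40% early, over 60% late), the transition state is early; the per cent of the stretch says where it lies on the way, which is another measure.

Where on the stretch does C8-C7 reach the midpoint of its change? C8-C7 reaches half of its change at 53% of the stretch of the path in which the bonds change.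

Back to C8 and C7 once more: at 99% of the stretch of the path in which the bonds change, the electronic energy at B3LYP-D3(BJ)/def2-SVP in the gas phase is 18.1 kcal/mol below the minimum at the reactant end of the path, with C8-C7 at 1.71 Å (bond order 0.95).

From the point at 99% of that stretch the energy has 18.3 kcal/mol yet to fall to the minimum at the product end of the path. The step has a reaction energy of -36.4 kcal/mol at B3LYP-D3(BJ)/def2-SVP in the gas phase, in electronic energy, between the minima at the two ends of the path.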